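Reading `N#Cc1cccc(/[C:4]([CH:8]=[CH2:7])=[CH:9]/[CH:2]=[C:5]=O)c1>>N#Cc1cccc([C:4]2=[CH:8][CH2:7][C:5](=O)[CH:2]=[CH:9]2)c1` from the left: C4 carries the aryl ring with its cyano group, and it also carries the vinyl arm, made of C8 and the methylene end C7. C4 is double-bonded to C9, C9 is joined to C2, and C2 is double-bonded to C5, the ketene carbon that holds the oxygen. C2, C9 and C8 each carry one hydrogen, and the aryl ring stands on C4, in the middle of the chain. The two chain ends are C5 and C7.

The step drawn here, read from left to right, is a six-electron ring closure of a dienylketene to a cyclohexa-2,4-dienone.

The product ring has six atoms. C5-C7 forms, and it is the one new bond. C2-C9 rises to a double bond, and C4-C8 rises to a double bond. C5-C2 drops to a single bond, C9-C4 drops to a single bond, and C8-C7 drops to a single bond.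

Open questions: how long is C5-C7 at the transition state, where does that point lie between the two ends of the path, which charges sit on C5 and C7, how high is the barrier, and where does the step end?

The optimised saddle point has C5-C7 at 2.20 Å at the transition state, set against C5-C7 at 1.53 Å at the product end of the path. Bond orders are Wiberg bond orders in the IAO basis and charges are IAO charges. For the new bond, the calculation has a C5-C7 bond order of 0.28 at the transition state, and C5-C7 has made 28% of its change in bond order. The pair that ends up double shows a C2-C9 bond order of 1.31 and a C4-C8 bond order of 1.22. The three that end up single show a C5-C2 bond order of 1.43, a C9-C4 bond order of 1.48 and a C8-C7 bond order of 1.61. The transition state is early. Along the path the bonds change in one stage.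

Now the two atoms that have to meet. The calculation assigns a charge of 0.45 e on C5 at the reactant end of the path, beside a charge of -0.28 e on C7. Along the path come a charge of 0.40 e on C5 at the transition state and a charge of -0.32 e on C7.

How high is the climb? The level is B3LYP-D3(BJ)/def2-SVP in the gas phase and the energies are given in electronic energy, unless something else is named; a barrier is counted from the minimum at the reactant end of the path. For this ring closure, the calculation arrives at a barrier in electronic energy above the minimum at the reactant end of the path at B3LYP-D3(BJ)/def2-SVP in the gas phase that comes to 7.0 kcal/mol. And where does the step end? The path closes with a -27.6 kcal/mol reaction energy in electronic energy between the minima at the two ends of the path at B3LYP-D3(BJ)/def2-SVP in the gas phase.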